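What sits on or next to the reacting atoms? The drawing settles that with no energy in hand: `CO[C:8]1=[CH:6]C[CH:4]=[CH:1]1.FC(F)C[CH:2]=[O:3]>>CO[C:8]1=[CH:1][C@@H:4]2C[C@H:6]1[O:3][C@H:2]2CC(F)F`. C4 and C6 stand in the five-membered ring, joined through its methylene group. C6 has C8 as its neighbour, and C8 carries the methoxy group. C2 and O3 are the carbon and oxygen of the aldehyde group, and C2 also carries the difluoroethyl chain.

As drawn, from left to right, this step is a hetero-Diels-Alder reaction of a diene with a heterodienophile.

Which bonds have to change? C4-C2 forms and C6-O3 forms. C2-O3 drops to a single bond. C8-C6 drops to a single bond, C4-C1 drops to a single bond, and C1-C8 rises to a double bond.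

Where was the geometry found? The saddle point and the minima on both sides were optimised at B3LYP-D3(BJ)/def2-SVP. At the saddle point the reacting atoms form a ring of six atoms, and the shape is exo. Every other level here is a single point on those geometries. What does each of those levels do to the barrier, and what barrier stands at each one?

The setting, unless another is named: electronic energy, B3LYP-D3(BJ)/def2-SVP, the gas phase, with a barrier measured from the separated molecules.

Two of the other levels keep the basis set of the geometry's own level. For the first, going from B3LYP-D3(BJ)/def2-SVP to B3LYP/def2-SVP//B3LYP-D3(BJ)/def2-SVP, in electronic energy in the gas phase, raises the barrier, counted from the separated molecules, by 6.9 kcal/mol. For the second, going from B3LYP-D3(BJ)/def2-SVP to ωB97X-D/def2-SVP//B3LYP-D3(BJ)/def2-SVP, in electronic energy in the gas phase, raises the barrier, counted from the separated molecules, by 3.0 kcal/mol. What happens when the basis set changes as well? Going from B3LYP-D3(BJ)/def2-SVP to ωB97X-D/6-311+G(d,p)//B3LYP-D3(BJ)/def2-SVP, in electronic energy in the gas phase, raises the barrier, counted from the separated molecules, by 3.8 kcal/mol. Two levels remain, each with a name and a basis set of its own. For one of them, going from B3LYP-D3(BJ)/def2-SVP to ωB97M-V/def2-TZVP//B3LYP-D3(BJ)/def2-SVP, in electronic energy in the gas phase, raises the barrier, counted from the separated molecules, by 4.1 kcal/mol. For the other, going from B3LYP-D3(BJ)/def2-SVP to M06-2X/6-31G(d)//B3LYP-D3(BJ)/def2-SVP, in electronic energy in the gas phase, raises the barrier, counted from the separated molecules, by 1.7 kcal/mol.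

A shift is a difference between two levels. What are the barriers themselves? The geometry's own level has an 18.4 kcal/mol barrier above the separated molecules, in electronic energy at B3LYP-D3(BJ)/def2-SVP in the gas phase. In the same order of levels, next comes a 25.3 kcal/mol barrier above the separated molecules, in electronic energy at B3LYP/def2-SVP//B3LYP-D3(BJ)/def2-SVP in the gas phase. Then comes a 21.4 kcal/mol barrier above the separated molecules, in electronic energy at ωB97X-D/def2-SVP//B3LYP-D3(BJ)/def2-SVP in the gas phase. With the change of basis set, the calculation has a 22.2 kcal/mol barrier above the separated molecules, in electronic energy at ωB97X-D/6-311+G(d,p)//B3LYP-D3(BJ)/def2-SVP in the gas phase. The next level has a 22.5 kcal/mol barrier above the separated molecules, in electronic energy at ωB97M-V/def2-TZVP//B3LYP-D3(BJ)/def2-SVP in the gas phase. The last of them has a 20.1 kcal/mol barrier above the separated molecules, in electronic energy at M06-2X/6-31G(d)//B3LYP-D3(BJ)/def2-SVP in the gas phase.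

One question remains, on the far side of the saddle point: where does the product lie against the reactants at each level? The geometry's own level has a -11.9 kcal/mol reaction energy between the separate, relaxed molecules of the two sides, in electronic energy at B3LYP-D3(BJ)/def2-SVP in the gas phase. Next comes a -5.1 kcal/mol reaction energy between the separate, relaxed molecules of the two sides, in electronic energy at B3LYP/def2-SVP//B3LYP-D3(BJ)/def2-SVP in the gas phase. Then the calculation has a -16.4 kcal/mol reaction energy between the separate, relaxed molecules of the two sides, in electronic energy at ωB97X-D/def2-SVP//B3LYP-D3(BJ)/def2-SVP in the gas phase. With the change of basis set stands a -11.8 kcal/mol reaction energy between the separate, relaxed molecules of the two sides, in electronic energy at ωB97X-D/6-311+G(d,p)//B3LYP-D3(BJ)/def2-SVP in the gas phase. The next level has a -13.2 kcal/mol reaction energy between the separate, relaxed molecules of the two sides, in electronic energy at ωB97M-V/def2-TZVP//B3LYP-D3(BJ)/def2-SVP in the gas phase. The last of them has a -18.5 kcal/mol reaction energy between the separate, relaxed molecules of the two sides, in electronic energy at M06-2X/6-31G(d)//B3LYP-D3(BJ)/def2-SVP in the gas phase.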